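At the reactant end of the path the molecule is the left side of this scheme: `c1cc[c:6]([O:3][C:2](C2CCC2)=[S:8])cc1>>c1cc[c:6]([S:8][C:2](C2CCC2)=[O:3])cc1`. C6 is a carbon of the phenyl ring, and it is bonded to O3. O3 is bonded to C2, and C2 carries S8 by a double bond. C2 also bears the cyclobutyl group. That group is a ring of four carbons, and the scheme draws it alike on both sides, as it does the phenyl ring. As drawn, from left to right, this step is a 1,3 shift of an aryl group from oxygen to sulfur in O-aryl thiono compounds.

Reading the right side of the scheme atom by atom gives the bonds that have to change. There C6 is bonded to S8, and O3 is the oxygen of a carbonyl group at C2. The C6-S8 bond forms and the C6-O3 bond breaks. O3-C2 rises to a double bond, and C2-S8 drops to a single bond. In the reactant S8 has no bond to the phenyl ring; on the right side O3 has none. C2 keeps both O3 and S8 on either side of the scheme.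

Open at this stage are the place of the transition state on the path, its height, and how far the two bonds at C6 have come there. Two measures carry the account from here, an energy and a bond order. What follows is electronic energy at B3LYP-D3(BJ)/def2-SVP in the gas phase, with each barrier counted from the minimum at the reactant end of the path, wherever nothing else is named. The bond orders are of Wiberg's kind, in the IAO basis.

C6 is the atom to watch: the forming bond and the breaking bond both end there. Where do C6-S8 and C6-O3 stand partway up the climb? The point at 26% of the stretch of the path in which the bonds change has an electronic energy at B3LYP-D3(BJ)/def2-SVP in the gas phase of 33.3 kcal/mol above the minimum at the reactant end of the path, with 2.42 Å for C6-S8 (bond order 0.22), 1.66 Å for C6-O3 (0.74).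

Where along the stretch does the transition state lie? The transition state comes at 49% of the stretch of the path in which the bonds change. The path has a single stage.

How high is the transition state? The climb comes out as a barrier of 42.0 kcal/mol at B3LYP-D3(BJ)/def2-SVP in the gas phase, in electronic energy, above the minimum at the reactant end of the path. Beside it stands a barrier of 44.1 kcal/mol at ωB97M-V/def2-TZVP//B3LYP-D3(BJ)/def2-SVP in the gas phase, in electronic energy, above the minimum at the reactant end of the path.

How far have the two bonds at C6 come at the transition state? Early or late is judged here by the bond orders: on average the two forming and breaking bonds have come 54% of their way at the transition state (early under 40%, late over 60%), which makes it central; the place on the way, in per cent of the stretch, is a second measure.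

Beyond the transition state, the atoms to look at are again C6, S8 and O3. The point at 96% of the stretch of the path in which the bonds change has an electronic energy at B3LYP-D3(BJ)/def2-SVP in the gas phase of 15.8 kcal/mol above the minimum at the reactant end of the path, with 1.98 Å for C6-S8 (bond order 0.94), 2.27 Å for C6-O3 (0.04). The path goes on beyond the point at 96% of that stretch: the energy there is still 25.2 kcal/mol above the minimum at the product end of the path. The step has a -9.4 kcal/mol reaction energy at B3LYP-D3(BJ)/def2-SVP in the gas phase, in electronic energy, between the minima at the two ends of the path.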